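In `N=[C:3]=[CH:9][CH2:6]O>>[H]/N=[CH:3]/[CH:9]=[CH:6]/O` C3-H6 forms. C6-H6 breaks in the same step. The steps classed with this one are steps that start from one molecule, taken from a public data set and computed anew; they share one pattern of bonds with it: a carbon-hydrogen bond forms, a carbon-hydrogen bond breaks, a carbon-carbon single bond becomes a double bond and a carbon-carbon double bond becomes a single bond. The class takes in which changing bonds share an atom and leaves out all else in a structure; in size the members go up to 8 non-hydrogen atoms. The reactant is a ketenimine that carries an alcohol: a chain of three carbons, C3, C9 and C6 in that order, with a nitrogen at one end and a hydroxyl group at the other. The nitrogen carries one hydrogen of its own and is double-bonded to C3. C3 bears no hydrogen at all; its two double bonds, one to that nitrogen and one to C9, are the only bonds it has. C9 bears one hydrogen and is joined by a single bond to C6. C6 is a methylene carbon: it holds the hydroxyl oxygen and two hydrogens, and H6 is one of those two. C6-C9 rises to a double bond and C9-C3 drops to a single bond. At the saddle point the reacting atoms C3, C9, C6 and H6 form a ring of four atoms. The product is an open chain with an imine at one end and an enol at the other: C3 now bears the former H6 beside its double bond to nitrogen, and C6, left with one hydrogen, carries the hydroxyl group on the new double bond to C9. In this class one molecule passes through the saddle point; level, geometries and harmonic frequencies: B3LYP-D3(BJ)/def2-SVP; an ideal gas, 298.15 K, 1 atm; barriers count from the minimum at the reactant end of the path. A free energy of activation holds more than the electronic barrier: the changes in zero-point energy and thermal enthalpy, and the entropy change times minus the temperature. This step's barrier is 54.3 kcal/mol in electronic energy and 51.9 kcal/mol in free energy: a correction of -2.4 kcal/mol. Four in five of 194 counted steps of the class show a correction from -4.5 kcal/mol to -2.9 kcal/mol, median -3.8 kcal/mol; this step's correction lies over that range. A margin of 0.9 kcal/mol around the electronic barrier less 3.8 kcal/mol took in at least four in five of these steps: keep it for a further step. Tried on this step: 54.3 kcal/mol with 3.8 kcal/mol taken off comes to 50.5 kcal/mol; the calculation gives 51.9 kcal/mol: 1.4 kcal/mol off, outside the margin.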